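How high is the barrier for the step `Clc1cc(-n2[c:7]([Cl:3])cc(cc2=O)-c2ccc(cc2)OC)ccc1.C[S-:1]>>c1c(-c2c[c:7]([S:1]C)n(c(=O)c2)-c2cccc(Cl)c2)ccc(c1)OC.[Cl-:3]`, and how long are C7-S1 and C7-Cl3 at the transition state?

Look at the drawing the way a forecaster did who had only the structures: its first thought was that addition at C7 would push electron density along the ring carbons and finally onto the carbonyl oxygen. What happens here is an attack by an anion at a halogen-bearing aromatic carbon. In the drawing, C7 bears Cl3 and is bonded to the ring nitrogen, and S1 carries the negative charge of the methanethiolate. C7-S1 forms and C7-Cl3 breaks.

Now stay with the forecaster a little longer. The forecaster judged the ring to be only moderately activated, since the nitrogen lone pair would feed the carbonyl. The forecaster assumed that the thiolate was a soft, fairly stabilized nucleophile. The forecaster pictured a transition state close to the addition limit. There the sulfur-carbon distance should stay well stretched relative to a normal aryl sulfide. C7-Cl3 would lengthen beyond its normal value as C7 turned tetrahedral and chloride began to depart. For the height, the forecaster reasoned that the two partners would bind strongly to each other, and that this binding would offset the reactivity of the bare anion. The forecaster argued that the loss of ring conjugation would also cost energy. The forecaster concluded with one figure for the barrier and one for each of the two lengths.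

Now to the calculation, one item at a time. The energies and structures were obtained with a neural network potential, OrbMol v2. Energies are gas-phase free energy (298 K, 1 atm, Grimme's treatment of low modes), measured from the two partners' complex, unless said otherwise.

The attack of the methanethiolate on the substrate has a barrier of 4.6 kcal/mol. The blind guess of 14.0 kcal/mol for the barrier lay 9.4 kcal/mol too high. The step as a whole carries a reaction energy of -27.8 kcal/mol, between the two end minima, with the products together as one complex. The path began from a single initial conformer.

Next come your two bonds, one at a time. GFN2-xTB yielded charges and Wiberg bond orders. Take sulfur: the new bond has C7-S1 measuring 1.77 Å at the product end. Set beside that stands a C7-S1 distance of 2.54 Å in the transition state. The forecast of 2.15 Å for C7-S1 turned out 0.39 Å too short. That same structure carries a C7-S1 bond order of 0.30.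

Now chlorine. The other bond carries a C7-Cl3 bond order of 0.93. Its length comes in two pictures, a C7-Cl3 distance of 1.72 Å at the path's reactant end and a C7-Cl3 distance of 1.76 Å at the transition state. The guess of 2.02 Å for C7-Cl3 came out 0.26 Å too long. The potential mimics ωB97M-V in def2-TZVPD. A fit to DFT on like steps lowered the energy of the saddle point by three tenths of a kcal/mol.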